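`C/[N:4]=[N+:3](\C)[N-:5]c1ccccc1Cl.Br[C:7]#[CH:9]>>C[N:4]1[N:3](C)[N:5](c2ccccc2Cl)[C:7](Br)=[CH:9]1`

`C/[N:4]=[N+:3](\C)[N-:5]C(=O)C(F)(F)F.Br[C:7]#[CH:9]>>C[N:4]1[N:3](C)[N:5](C(=O)C(F)(F)F)[C:7](Br)=[CH:9]1`

One class holds both reactions shown: taken from left to right as drawn, either one is a 1,3-dipolar cycloaddition of an azimine to an alkyne.

One group is swapped and that's all: N5 carries a 2-chlorophenyl group in the 2-chlorophenyl member and a trifluoroacetyl group in the trifluoroacetyl member. On the left-hand side of each reaction stand two molecules. One is the azimine, a three-nitrogen chain N4, N3, N5, with a double bond N4-N3, a formal plus on N3 and a formal minus on N5. The other is bromoacetylene, with bromine on C7 and hydrogen on C9, joined by a triple bond. On the right-hand side stands one uncharged molecule, a five-membered ring of N4, N3, N5, C7 and C9.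

For both members the bond changes are the same. New on the right are N4-C9 and N5-C7. N4-N3 drops to a single bond. C9-C7, triple on the left, is a double bond on the right. Neither side loses a connection between two atoms outright.

The swapped group sits directly on N5 on both sides, so it is attached to an atom that gains a new bond. On the left N5 is the chain end; on the right it is a ring atom bonded to C7. In the 2-chlorophenyl group the chlorine stands on the ring carbon next to the one bonded to N5. In the trifluoroacetyl group the carbonyl carbon is bonded to N5, and the three fluorines stand one carbon further off.

Reactants and products keep the structures optimised at B3LYP-D3(BJ)/def2-SVP, at whichever level their energy is computed; only the level changes; the reaction energies stay electronic and in the gas phase; either member's reaction energy is a difference between the separate, relaxed molecules of the two sides: right-hand side less left-hand side; two reaction energies within 1.0 kcal/mol of each other are too close to call; otherwise the more negative one is named as the lower.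

The reaction energies at B3LYP/def2-SVP are -47.8 kcal/mol (the 2-chlorophenyl member) and -57.1 kcal/mol (the trifluoroacetyl member), so that the trifluoroacetyl member lies 9.3 kcal/mol lower.

At B3LYP-D3(BJ)/def2-SVP the 2-chlorophenyl member shows a reaction energy of -57.6 kcal/mol, the trifluoroacetyl member one of -65.5 kcal/mol; the two differ by 7.9 kcal/mol, with the trifluoroacetyl member the lower.

The difference, the trifluoroacetyl member's reaction energy less the 2-chlorophenyl member's, is itself a reaction energy: that of a formal exchange, the trifluoroacetyl member's reaction run forwards and the 2-chlorophenyl member's run backwards.

As the level changes, the 2-chlorophenyl member's reaction energy shifts by -9.8 kcal/mol, the trifluoroacetyl member's by -8.4 kcal/mol; the difference was -9.3 kcal/mol and becomes -7.9 kcal/mol: a change of 1.4 kcal/mol.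

From 377 reactions of this class 570 pairs were formed and counted: by size, reaction energies shift by 8.0 kcal/mol in the median and differences change by 0.4 kcal/mol; eight in ten differences change by no more than 0.9 kcal/mol; 460 pairs can be ranked at B3LYP/def2-SVP, and at B3LYP-D3(BJ)/def2-SVP the ranking is unchanged in 424, reversed in none and lost, as too close, in 36; that count includes this pair.

Looking ahead to the next pair of this class, no correction is applied: the difference at B3LYP/def2-SVP is taken over at B3LYP-D3(BJ)/def2-SVP, and eight times out of ten that misses by 0.9 kcal/mol or less; of the 460 ranked pairs the ranking survives in 424; the 0.4 kcal/mol of a difference compares with 8.0 kcal/mol for a reaction energy on its own: at least double; what is measured is the change of level, not the error of either level.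

This pair's own difference changes by 1.4 kcal/mol between the two settings, outside the rule's 0.9 kcal/mol; and the trifluoroacetyl member keeps the lower reaction energy from B3LYP/def2-SVP to B3LYP-D3(BJ)/def2-SVP.

How often such an estimate holds was counted on some computed cases of the class; for further cases it may hold less often.

On the same geometries the more reliable ωB97M-V/def2-TZVP gives reaction energies of -59.3 kcal/mol for the 2-chlorophenyl member and -62.8 kcal/mol for the trifluoroacetyl member.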